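In `O=C1CCC[C:4](Cl)=[CH:9]1` the reacting alkene lies inside a six-membered ring. C4 carries the chlorine atom and a ring methylene group, and C9 carries one hydrogen and sits next to the carbonyl carbon. The partner `[CH:7]#[N+:3][O-:5]` is a chain of three heavy atoms, with C7 bearing a hydrogen at one end and O5 bearing the formal negative charge at the other. To reach `O=C1CCC[C@@:4]2(Cl)[O:5][N:3]=[CH:7][C@@H:9]12`, C7-C9 forms and O5-C4 forms, and the reacting atoms make a ring of five atoms at the transition state. In the drawn structures C7-N3 drops to a double bond and C9-C4 drops to a single bond.

The forecaster mistakenly reasoned that C7 would electronically prefer C4, the carbon conjugated with the carbonyl group; the polar match for that electrophilic carbon is O5, the nucleophilic end of the nitrile oxide. It reasoned that the chlorine and the ring substitution at C4 send C7 to C9 and leave the small oxygen for C4. The barrier should therefore sit somewhat above that of an unencumbered addition of this kind, and the chlorine was expected to soften the supposed mismatch a little. For the reaction energy the forecaster argued that two pi bonds are traded for two sigma bonds with no bond broken outright. It expected the ring fusion, the quaternary chlorinated carbon and the lost conjugation with the carbonyl group to trim the energy released.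

For the height of the saddle point a convention is needed: energies are given in electronic energy at ωB97M-V/def2-TZVP//B3LYP-D3(BJ)/def2-SVP in the gas phase, unless something else is named, and a barrier is counted from the separated molecules. On that footing the calculation finds a barrier of 13.4 kcal/mol in electronic energy above the separated molecules at ωB97M-V/def2-TZVP//B3LYP-D3(BJ)/def2-SVP in the gas phase. The blind forecast of 15.0 kcal/mol for the barrier in electronic energy above the separated molecules at ωB97M-V/def2-TZVP//B3LYP-D3(BJ)/def2-SVP in the gas phase came out 1.6 kcal/mol too high, which counts as a hit. The energy of the whole step is a -47.5 kcal/mol reaction energy in electronic energy between the separate, relaxed molecules of the two sides at ωB97M-V/def2-TZVP//B3LYP-D3(BJ)/def2-SVP in the gas phase. On this second quantity, the blind forecast of -38.0 kcal/mol for the reaction energy in electronic energy between the separate, relaxed molecules of the two sides at ωB97M-V/def2-TZVP//B3LYP-D3(BJ)/def2-SVP in the gas phase came out 9.5 kcal/mol too high.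

The same saddle point carries other numbers as well. The first choice is the starting point of the count. The two partners form a complex on the way to the saddle point, and from there the climb comes out as a barrier of 19.1 kcal/mol in electronic energy above the complex of the two partners at ωB97M-V/def2-TZVP//B3LYP-D3(BJ)/def2-SVP in the gas phase. At the level of the geometry itself, counted from the complex of the two partners the barrier in electronic energy at B3LYP-D3(BJ)/def2-SVP in the gas phase is 7.4 kcal/mol higher than counted from the separated molecules. One caution: in a basis of this size each partner borrows the other's basis functions once the two are close, which lowers the complex and the transition state by a few kcal/mol against the separated molecules (basis-set superposition).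

The second choice is the level of theory applied to fixed geometries: the barrier in electronic energy above the separated molecules in the gas phase, always with the saddle point and the minima on both sides as optimised at B3LYP-D3(BJ)/def2-SVP, comes to 9.5 kcal/mol at B3LYP-D3(BJ)/def2-SVP, 7.7 kcal/mol at B3LYP-D3(BJ)/6-31G(d), 16.1 kcal/mol at M06-2X/def2-TZVP, 11.6 kcal/mol at PBE0-D3(BJ)/def2-TZVP and 13.4 kcal/mol at ωB97M-V/def2-TZVP. Each level can be set against the geometry's own. For the other double-zeta basis, in electronic energy in the gas phase, the change from B3LYP-D3(BJ)/def2-SVP to B3LYP-D3(BJ)/6-31G(d)//B3LYP-D3(BJ)/def2-SVP lowers the barrier, counted from the separated molecules, by 1.7 kcal/mol. Among the triple-zeta levels, in electronic energy in the gas phase, the change from B3LYP-D3(BJ)/def2-SVP to PBE0-D3(BJ)/def2-TZVP//B3LYP-D3(BJ)/def2-SVP raises the barrier, counted from the separated molecules, by 2.1 kcal/mol. Finally, in electronic energy in the gas phase, the change from B3LYP-D3(BJ)/def2-SVP to M06-2X/def2-TZVP//B3LYP-D3(BJ)/def2-SVP raises the barrier, counted from the separated molecules, by 6.6 kcal/mol.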